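The bonds to be made and broken stand in the labels of the reaction as drawn, `CC(C)C[SiH2:1][C:8](C)=[O:4]>>CC(C)C[SiH2:1][O:4][C:8]C`: Si1-O4 forms and Si1-C8 breaks. The step drawn here, read from left to right, is a 1,2-shift of silicon from carbon to oxygen in an acylsilane. The reactant, `CC(C)C[SiH2:1][C:8](C)=[O:4]`, holds an acetyl group on silicon. C8 carries a methyl group, a double bond to O4 and a single bond to Si1, which makes four bonds at this carbon when the double bond is counted as two. O4 is a terminal oxygen, bonded to C8 alone. Si1 carries four groups: C8, two hydrogens and the methylene end of an isobutyl group, in which that methylene is joined to a methine carbon bearing two methyl groups. Three atoms carry the whole change: Si1, C8 and O4. The isobutyl group, the two hydrogens on Si1 and the methyl group on C8 keep their places as drawn, and no formal charge stands on any atom of either structure. C8 and O4 are bonded to each other on both sides of the arrow, and C8-O4 drops to a single bond. The product, `CC(C)C[SiH2:1][O:4][C:8]C`, has the new Si1-O4 bond, so O4 now bridges Si1 and C8. Si1 again has four neighbours, with O4 in the place that C8 held. C8 now bears the methyl group and O4 and nothing else: two neighbours, no hydrogen, a neutral carbene carbon as drawn. On geometries from B3LYP-D3(BJ)/def2-SVP throughout: electronic energies in the gas phase, with barriers from the reactant at its lowest located minimum. This step's barrier is 30.3 kcal/mol at M06-2X/def2-TZVP and 30.3 kcal/mol at ωB97M-V/def2-TZVP: it moves by 0.0 kcal/mol. The class's own record, 41 steps computed alike: a median move of -0.2 kcal/mol, eight of ten from -0.5 kcal/mol to 0.0 kcal/mol: this step lies at the upper edge of that span. The class's median move, -0.2 kcal/mol, is small: what counts on a next step of this class computed alike is the allowance: the barrier at M06-2X/def2-TZVP with the median added came within 0.3 kcal/mol of the barrier at ωB97M-V/def2-TZVP in eight of ten or more of these steps. For this step the sum is 30.1 kcal/mol and the barrier at ωB97M-V/def2-TZVP 30.3 kcal/mol: 0.2 kcal/mol apart, within the allowance; with nothing added the two barriers lie 0.0 kcal/mol apart; this step is one of the 41 steps counted.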